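At the reactant end of the path there are two partners, and every bond is as drawn on the left of the reaction: `Fc1c(F)c(F)c([C:9]#[C:2][CH2:1][B:4]2OCCO2)c(F)c1F.[CH2:3]=[O:6]>>Fc1c(F)c(F)c([C:9](=[C:2]=[CH2:1])[CH2:3][O:6][B:4]2OCCO2)c(F)c1F`. One partner is a benzene ring with five fluorines, attached at C9. C9 is triple-bonded to C2, C2 is joined to the methylene carbon C1, and C1 carries B4, the boron of a five-membered ring with two oxygens and two carbons. The other partner is formaldehyde, with C3 double-bonded to O6.

As drawn, from left to right, this step is a propargylboration of an aldehyde, in which the far end of the triple bond takes the carbonyl carbon over a ring of six.

Reading across the arrow the way I read any scheme, two bonds form and one breaks. C9-C3 is a new bond, so the carbon that holds the fluorinated ring ends up tied to the old carbonyl carbon. B4-O6 is a new bond too, and it puts the boron on oxygen. C1-B4 breaks, and C1 is left as a terminal methylene. On the right of the arrow, C2-C1 rises to a double bond and O6-C3 drops to a single bond. C9-C2 is drawn as a double bond there, which makes an allene with C2 in the middle.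

Bond orders are Wiberg bond orders in the IAO basis and charges are IAO charges. Here the level is B3LYP-D3(BJ)/def2-SVP in the gas phase, energies are told in electronic energy and a barrier is measured from the complex of the two partners, save where something else is named.

The pairs of atoms to watch are C9 and C3, B4 and O6, and C1 and B4. 1% of the way along the stretch of the path in which the bonds change, the electronic energy at B3LYP-D3(BJ)/def2-SVP in the gas phase lies 3.9 kcal/mol above the complex of the two partners; C9-C3 measures 2.93 Å (bond order 0.02), B4-O6 measures 2.18 Å (0.18), C1-B4 measures 1.60 Å (0.90).

Where does the transition state lie? The transition state comes at 60% of the stretch of the path in which the bonds change. The calculation gives a barrier of 10.5 kcal/mol above the complex of the two partners, in electronic energy at B3LYP-D3(BJ)/def2-SVP in the gas phase. Beside it stands a barrier of 12.6 kcal/mol above the complex of the two partners, in electronic energy at ωB97M-V/def2-TZVP//B3LYP-D3(BJ)/def2-SVP in the gas phase.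

What do the three bonds look like at that saddle point? 60% of the way along the stretch of the path in which the bonds change, the electronic energy at B3LYP-D3(BJ)/def2-SVP in the gas phase lies 10.5 kcal/mol above the complex of the two partners; C9-C3 measures 2.22 Å (bond order 0.29), B4-O6 measures 1.53 Å (0.72), C1-B4 measures 1.76 Å (0.63). Which of the two new bonds has come further there? At the transition state, B4-O6 is further along than C9-C3. How far have the three moved as a group? The three forming and breaking bonds have made 41% of their change in bond order at the transition state, on average: by that measure (under 40% early, over 60% late) it is central; where it lies on the way, in per cent of the stretch, is another measure.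

Do the bonds change together or one after the other? Along the path C9-C3 lags behind B4-O6, and along the path C1-B4 lags behind B4-O6. Along the path C9-C3 and C1-B4 change together. Along the path the bonds change in one stage.

The bond to watch on the far side of the saddle point is C1-B4, with C9-C3 beside it. 97% of the way along the stretch of the path in which the bonds change, the electronic energy at B3LYP-D3(BJ)/def2-SVP in the gas phase lies 16.8 kcal/mol below the complex of the two partners; C9-C3 measures 1.58 Å (bond order 0.91), B4-O6 measures 1.37 Å (1.08), C1-B4 measures 2.39 Å (0.09).

From the point at 97% of that stretch the energy has 18.5 kcal/mol yet to fall to the minimum at the product end of the path. The step as a whole has a reaction energy that comes to -35.3 kcal/mol between the minima at the two ends of the path, in electronic energy at B3LYP-D3(BJ)/def2-SVP in the gas phase.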